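Student: The enol and the amidine can swap two hydrogens in two ways; which bonds differ between the two, and how high does each barrier come out?

Tutor: Look at the drawn structures before any number. The enol `C/[CH:2]=[CH:4]/O` has a carbon-carbon double bond, C4-C2. C2 bears a methyl group and C4 bears the hydroxyl group. The partner, `N/[CH:3]=[N:5]/[H]`, has one carbon, C3, which bears H3, an amino group and an imine nitrogen that has one hydrogen of its own. In both channels C3-H3 breaks and C2-H3 forms, and the enol becomes `C[CH2:2][CH2:4]O`. The fork lies in the second hydrogen, the one that goes to C4.

In channel 2, written `C/[CH:2]=[CH:4]/O.N/[CH:3]=[N:5]/[H]>>C[CH2:2][CH2:4]O.N[C:3]#[N:5]`, the imine nitrogen N5 is the giver: N5-H5 breaks and C4-H5 forms. The amino group stays as it is drawn, and the partner is left as `N#CN`. In channel 1, written `C/[CH:2]=[CH:4]/O.[H]/N=[CH:3]/[NH2:1]>>C[CH2:2][CH2:4]O.N=[C:3]=[NH:1]`, the amino nitrogen N1 is the giver: N1-H1 breaks and C4-H1 forms. The partner is left as `N=[C:3]=[NH:1]`, with two double bonds at C3. In each channel the reacting atoms form a ring of six atoms at the transition state.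

What would one expect from the structures alone? The forecaster reasoned that a cumulated pair of double bonds should be less stable than a nitrile next to an amino group. It reasoned that the untouched amino group of channel 2 would support the developing triple bond at the transition state. The forecaster argued that the transition state would carry some of the new multiple-bond character, so that the better product should bring a lower barrier. It also thought that the two hydrogens of channel 2 would be placed for transfer without a rotation, whereas channel 1 would need the amino group to turn.

Now the saddle points. A word on the measure: bond orders are Wiberg bond orders in the IAO basis, at B3LYP-D3(BJ)/def2-SVP on the data set's geometries. For the hydrogen that goes to C4 in channel 2, C4-H5 has made 52% of its change in bond order at the transition state of channel 2, and N5-H5 has made 54% of its change in bond order. On the other hydrogen: C3-H3 and C2-H3 are about equally far along at the transition state of channel 2. In channel 1, C4-H1 has made 50% of its change in bond order at the transition state of channel 1, and N1-H1 has made 52% of its change in bond order. On the two new bonds to carbon: at the transition state of channel 1, C4-H1 and C2-H3 are about equally far along. Side by side, the two channels are about the same in the mean share of their change in bond order that the four forming and breaking bonds have made, the share of its change in bond order that C2-H3 has made, the share of its change in bond order that C3-H3 has made and the synchronicity, all at the transition state. On where the saddle points stand: the transition state is central in both channels.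

For the energies a convention is needed: unless something else is named, an energy here is an electronic energy at B3LYP-D3/TZVP in the gas phase, and a barrier is counted from the separate reactants, each as the data set optimised it on its own. The energies are the RGD1 data set's own, at B3LYP-D3/TZVP; the set assigned each saddle point to its reaction with a trained classifier and reports no path followed from any of them at a DFT level; bond orders and charges are ours, at B3LYP-D3(BJ)/def2-SVP on the data set's geometries. On the two product sides, the reaction energy in electronic energy at B3LYP-D3/TZVP in the gas phase (between the molecules of the two sides, each as the data set optimised it on its own) on channel 1, -4.7 kcal/mol, is higher than that on channel 2, -5.9 kcal/mol. On the barriers themselves, the blind forecast that channel 2 would have the lower barrier holds: the barrier in electronic energy at B3LYP-D3/TZVP in the gas phase (above the separate reactants, each as the data set optimised it on its own) on channel 1, 53.1 kcal/mol, is higher than that on channel 2, 42.1 kcal/mol. The calculation finds that the barrier in electronic energy at B3LYP-D3/TZVP in the gas phase (above the separate reactants, each as the data set optimised it on its own) of channel 2 lies 11.0 kcal/mol below that of channel 1. On the size of that gap, the blind forecast of 4.0 kcal/mol for the gap by which channel 2 would lie below the other, both barriers taken in electronic energy at B3LYP-D3/TZVP in the gas phase (above the separate reactants, each as the data set optimised it on its own), came out 7.0 kcal/mol too small. No winner is named among these channels: the data set holds further channels from this reactant that are not told here.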